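Follow the reaction `FC(F)(F)c1ccc([N:5]=[N+:6]=[N-:2])cc1.C/[CH:7]=[CH:4]\OC(F)(F)F>>C[C@@H:7]1[N:5](c2ccc(C(F)(F)F)cc2)[N:6]=[N:2][C@@H:4]1OC(F)(F)F` from the reactant end to the product end, and say which bonds change, where the transition state lies and how high its barrier is.

Two bonds have to be made: N5-C7 and N2-C4. Nothing is drawn as breaking outright. Instead, C7-C4 drops to a single bond, and N5-N6 drops to a single bond. N2-N6 is drawn double on both sides of the arrow.

The two partners carry these atoms as follows. The azide `[N-:2]=[N+:6]=[N:5]c1ccc(C(F)(F)F)cc1` holds the chain N5, N6, N2. N5 carries the aryl ring, which has the trifluoromethyl group at the opposite ring position, N6 has a formal plus charge and N2 a formal minus charge. The alkene `C/[CH:7]=[CH:4]\OC(F)(F)F` holds C7 and C4, joined by the double bond. C7 carries the methyl group and C4 carries the oxygen of the trifluoromethoxy group. The new connections pair N5 with the methyl-bearing carbon and N2 with the oxygen-bearing carbon.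

The drawn product `C[C@H:7]1[C@@H:4](OC(F)(F)F)[N:2]=[N:6][N:5]1c1ccc(C(F)(F)F)cc1` holds a five-membered ring and no formal charges. Going round that ring, N5 is bonded to N6, N6 is double-bonded to N2, N2 is bonded to C4, C4 to C7, and C7 back to N5, which keeps its aryl ring.

As drawn, from left to right, this step is a 1,3-dipolar cycloaddition of an azide to an alkene.

The drawings end here, and the numbers begin. Bond orders are Wiberg bond orders in the IAO basis and charges are IAO charges. For everything that comes next, unless the sentence names something else, read every energy as electronic energy at B3LYP-D3(BJ)/def2-SVP in the gas phase and every barrier as measured from the complex of the two partners. Along the path the bonds change in one stage.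

On the climb, the atoms to watch are N5 and C7, and likewise N2 and C4. Once 27% of the stretch of the path in which the bonds change lies behind, the electronic energy at B3LYP-D3(BJ)/def2-SVP in the gas phase has come to 21.9 kcal/mol above the complex of the two partners; N5-C7 measures 2.32 Å (bond order 0.17), N2-C4 measures 2.26 Å (0.20).

Where does the transition state lie? The transition state lies at 42% of the stretch of the path in which the bonds change.

How high is its barrier? The calculation gives a 24.1 kcal/mol barrier in electronic energy above the complex of the two partners at B3LYP-D3(BJ)/def2-SVP in the gas phase. Beside it stands a 27.9 kcal/mol barrier in electronic energy above the complex of the two partners at ωB97M-V/def2-TZVP//B3LYP-D3(BJ)/def2-SVP in the gas phase.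

How far have the two forming bonds come at that saddle point? The two forming bonds have made 36% of their change in bond order at the transition state, on average: by that measure (under 40% early, over 60% late) it is early; where it lies on the way, in per cent of the stretch, is another measure.

On the descent, N5-C7 and N2-C4 are again the bonds to read. Once 100% of the stretch of the path in which the bonds change lies behind, the electronic energy at B3LYP-D3(BJ)/def2-SVP in the gas phase has come to 8.2 kcal/mol below the complex of the two partners; N5-C7 measures 1.61 Å (bond order 0.88), N2-C4 measures 1.50 Å (0.96).

At 100% of that stretch the path is not yet at its end: the energy there lies 10.1 kcal/mol above the minimum at the product end of the path. The step comes out with a reaction energy of -18.3 kcal/mol in electronic energy between the minima at the two ends of the path at B3LYP-D3(BJ)/def2-SVP in the gas phase.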